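The reactant end of the path holds two partners, and no bond between them has started to change. The step as drawn is `CC(=O)[N-:7]/[N+:1](C)=[N:9]/C.COC(=O)O[CH:4]=[CH2:3]>>COC(=O)O[C@H:4]1[N:9](C)[N:1](C)[N:7](C(C)=O)[CH2:3]1`. The step drawn here, read from left to right, is a 1,3-dipolar cycloaddition of an azimine to an alkene.

The first partner, `CC(=O)[N-:7]/[N+:1](C)=[N:9]/C`, is a chain of three nitrogen atoms with N1 at its centre. N1 carries a methyl group and a formal positive charge and is joined by a double bond to N9, which carries the second methyl group. N7, at the other end of the chain, carries the acetyl group and a formal negative charge. The second partner, `COC(=O)O[CH:4]=[CH2:3]`, has a carbon-carbon double bond between two different ends: C4 bears the methoxycarbonyloxy group through its oxygen atom, and C3 is a bare methylene end.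

Two bonds form, N9-C4 and N7-C3, and they tie the ends of the nitrogen chain to the two alkene carbons. In the drawing, N9-N1 drops to a single bond, and C4-C3 drops to a single bond as well. The product, `COC(=O)O[C@H:4]1[N:9](C)[N:1](C)[N:7](C(C)=O)[CH2:3]1`, holds a five-membered ring of three nitrogen atoms and two carbon atoms and carries no formal charges. The path followed in the calculation passes through the endo transition state.

Barriers are counted from the complex of the two partners; unless something else is named they are given in electronic energy, in the gas phase, at B3LYP-D3(BJ)/def2-SVP. Bond orders are Wiberg bond orders in the IAO basis. The atoms to look at are N9 with C4, and N7 with C3. 2% into the stretch of the path in which the bonds change, the electronic energy at B3LYP-D3(BJ)/def2-SVP in the gas phase stands at 7.8 kcal/mol above the complex of the two partners; N9-C4 is 2.71 Å long (bond order 0.05), N7-C3 is 2.62 Å long (0.06). Along the path the bonds change in one stage.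

Where does the transition state for closing N9-C4 and N7-C3 lie? The transition state comes at 53% of the stretch of the path in which the bonds change. Judged by how far the bond changes have come, the transition state is early.

How much energy does joining N9 to C4 and N7 to C3 cost at the transition state? The calculation has a barrier of 18.0 kcal/mol in electronic energy above the complex of the two partners at B3LYP-D3(BJ)/def2-SVP in the gas phase. Beside it stands a barrier of 24.4 kcal/mol in electronic energy above the complex of the two partners at ωB97M-V/def2-TZVP//B3LYP-D3(BJ)/def2-SVP in the gas phase.

The same four atoms, N9, C4, N7 and C3, are the ones to look at in the transition state itself. 53% into the stretch of the path in which the bonds change, the electronic energy at B3LYP-D3(BJ)/def2-SVP in the gas phase stands at 18.0 kcal/mol above the complex of the two partners; N9-C4 is 2.14 Å long (bond order 0.38), N7-C3 is 2.02 Å long (0.43).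

At 53% of that stretch the path is not yet at its end: the energy there lies 46.0 kcal/mol above the minimum at the product end of the path. The step has a reaction energy of -28.0 kcal/mol in electronic energy between the minima at the two ends of the path at B3LYP-D3(BJ)/def2-SVP in the gas phase.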